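`CC(C)(C)O[C@H:2]1[CH:7]=[CH:3][S:9]1>>CC(C)(C)O/[CH:2]=[CH:7]/[CH:3]=[S:9]`

`Fc1ccc([C@H:2]2[CH:7]=[CH:3][S:9]2)cc1>>Fc1ccc(/[CH:2]=[CH:7]/[CH:3]=[S:9])cc1`

As drawn, from left to right, either reaction is a four-electron ring opening of a 2H-thiete.

Only the group on C2 separates the tert-butoxy member from the 4-fluorophenyl member. In the tert-butoxy member an oxygen joins C2 to a tertiary carbon bearing three methyl groups; in the 4-fluorophenyl member C2 holds a benzene ring directly, with fluorine on the ring carbon opposite that link. The rest of the two starting molecules is the same. Each is a four-membered ring of three carbons and one sulfur, with one carbon-carbon double bond in it. Going round the ring, C2 is singly bonded to C7, C7 is double-bonded to C3, C3 is singly bonded to S9, and S9 is singly bonded back to C2. C2 is the one saturated ring carbon, carrying the group and a hydrogen. The bond changes are the same in both members. S9-C2 breaks, which opens the ring, and no new bond forms. C3-C7 drops to a single bond. S9-C3 rises to a double bond, and C7-C2 rises to a double bond. The changed group sits directly on C2, an atom that loses a bond. Each product is an open-chain thioaldehyde, with the group still on C2 and the sulfur at the other end of the chain, on C3.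

The two barriers have the same kind of zero: the reactant at its lowest located minimum; every barrier below is computed at B3LYP-D3(BJ)/def2-SVP in the gas phase; which barrier is the lower is said only for gaps over 1.0 kcal/mol; one set of geometries, from B3LYP-D3(BJ)/def2-SVP, serves both kinds of energy, and the harmonic frequencies come from there too; to get the zero-point-corrected energy, the harmonic vibrations' zero-point energy is added to the electronic energy.

The tert-butoxy member comes to a barrier of 6.4 kcal/mol in electronic energy, the 4-fluorophenyl member to one of 14.0 kcal/mol; the tert-butoxy member's is the lower by 7.6 kcal/mol.

In the zero-point-corrected energy the barrier is 5.8 kcal/mol for the tert-butoxy member and 13.2 kcal/mol for the 4-fluorophenyl member, a gap of 7.4 kcal/mol with the tert-butoxy member as the lower.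

Going from electronic energy to the zero-point-corrected energy, the barrier of the tert-butoxy member moves by -0.6 kcal/mol, that of the 4-fluorophenyl member by -0.8 kcal/mol; the 4-fluorophenyl member's barrier less the tert-butoxy member's makes a gap of +7.6 kcal/mol before the change and of +7.4 kcal/mol after, a move of 0.2 kcal/mol.

Among 114 counted pairs that 91 reactions of the class form, the same change of the kind of energy moves a barrier by 1.1 kcal/mol in the median and a pair's gap by 0.1 kcal/mol, sizes without sign; eight of ten gaps move by 0.4 kcal/mol or less; among the 72 pairs with a called gap in electronic energy the order is the same in the zero-point-corrected energy for 71, the other way round for none and too close to call for 1; this pair is one of those counted.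

If a further pair of this class is in question, carry the gap over from electronic energy to the zero-point-corrected energy unchanged and allow 0.4 kcal/mol, which covers eight cases of ten; the barriers themselves move at least twice as far: 1.1 kcal/mol in the median against 0.1 kcal/mol; how true the harmonic treatment is lies outside these numbers.

The gap of this pair moves by 0.2 kcal/mol, which lies within the 0.4 kcal/mol that covers eight cases of ten; and the order stands: the lower barrier is the tert-butoxy member's in electronic energy and in the zero-point-corrected energy.

How often such an estimate holds was counted on some computed cases of the class; for further cases it may hold less often.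

Outside that comparison, on the same geometries, the more reliable ωB97M-V/def2-TZVP gives electronic barriers of 11.5 kcal/mol for the tert-butoxy member and 21.6 kcal/mol for the 4-fluorophenyl member.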